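`CC(=O)[N-:8]/[N+:7](C)=[N:6]/C(F)(F)F.C[CH:2]=[CH2:4]`

N6-C2, N8-C4 and the bonds drawn double at the reacting atoms: which are made and which are broken in `CC(=O)[N-:8]/[N+:7](C)=[N:6]/C(F)(F)F.C[CH:2]=[CH2:4]>>CC(=O)[N:8]1[N:7](C)[N:6](C(F)(F)F)[C@@H:2](C)[CH2:4]1`?

As drawn, from left to right, this step is a 1,3-dipolar cycloaddition of an azimine to an alkene.

N6-C2 and N8-C4 are the two new bonds. No atom leaves either molecule. N6-N7 drops to a single bond, and C2-C4 drops to a single bond.

What does the azimine bring to the step? Its three nitrogens form the chain N8, N7, N6. N8 is a terminal nitrogen with a formal negative charge, and it bears an acetyl group. N7, the middle nitrogen, has a formal positive charge and bears a methyl group. N6, the other terminal nitrogen, bears a trifluoromethyl group.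

What does the alkene bring? It is propene: C2 bears a methyl group and one hydrogen, and C4 is the methylene end.

What stands on the product side? One molecule, with a saturated five-membered ring of three nitrogens and two carbons. Its nitrogens carry no formal charge. C2 is a stereocentre in the product, drawn as one configuration.

Electronic energies in the gas phase are used throughout; the geometries come from B3LYP-D3(BJ)/def2-SVP and stay the same at both levels; reaction energies are differences between the separate, relaxed molecules of the two sides.

From B3LYP-D3(BJ)/def2-SVP to ωB97M-V/def2-TZVP this step's reaction energy goes from -50.3 kcal/mol to -52.8 kcal/mol; the shift is -2.5 kcal/mol.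

Over 232 counted steps of this class, shifts run from -2.9 kcal/mol to -0.2 kcal/mol in eight cases of ten, with a median of -1.5 kcal/mol; this step is among those counted and lies inside that span.

As to a further step of the class, the estimate of the reaction energy at ωB97M-V/def2-TZVP is the value at B3LYP-D3(BJ)/def2-SVP less 1.5 kcal/mol, usually to within 1.4 kcal/mol (how far the span above reaches from its median); the margin tells how well the one level can stand in for the other in this class, not how accurate either is.

Applied to this step, the rule turns -50.3 kcal/mol into -51.8 kcal/mol (less 1.5 kcal/mol); at ωB97M-V/def2-TZVP the calculation gives -52.8 kcal/mol; the difference, 1.0 kcal/mol, is inside the margin.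

How often such an estimate holds was counted on some computed cases of the class; for further cases it may hold less often.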